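Two bonds have to be made in `C=C[C:6]#[N+:2][O-:4].CC[C:1](C(F)F)=[O:7]>>C=C[C:6]1=[N:2][O:4][C@:1](CC)(C(F)F)[O:7]1`: C6-O7 and O4-C1. As drawn, from left to right, this step is a 1,3-dipolar cycloaddition of a nitrile oxide to a carbonyl group.

The left side holds two separate molecules. One is the nitrile oxide `C=C[C:6]#[N+:2][O-:4]`, in which a triple bond joins C6 to N2, N2 bears a formal positive charge and O4 bears a formal negative charge. A vinyl group sits on C6. The other is the ketone `CC[C:1](=[O:7])C(F)F`, in which a double bond joins C1 to O7. An ethyl group and a difluoromethyl group sit on C1. The new bond C6-O7 joins the nitrile carbon to the carbonyl oxygen, and the new bond O4-C1 joins the oxygen of the nitrile oxide to the carbonyl carbon. No pair of atoms bonded on the left is parted on the right. What is gone is one bond from each of two multiple bonds: C6-N2 drops to a double bond and O7-C1 drops to a single bond. The right side is one neutral molecule, `C=C[C:6]1=[N:2][O:4][C@:1](CC)(C(F)F)[O:7]1`, with a ring of five atoms: C6, N2, O4, C1 and O7. Neither formal charge remains in it. C1, a carbon of a planar-drawn carbonyl group on the left, is drawn on the right as a stereocentre with one defined configuration.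

Energies, geometries and harmonic frequencies alike come from B3LYP-D3(BJ)/def2-SVP, gas phase; throughout this class two molecules become one; both reaction energies are differences between the separate, relaxed molecules of the two sides, product side less reactant side; free energies are for ideal gases at 298.15 K, each species at 1 atm; the entropy term of a correction is minus that temperature times the change of entropy, so a loss of entropy gives it a plus sign. A correction of +18.2 kcal/mol leads from this step's reaction energy of -36.1 kcal/mol in electronic energy to -17.9 kcal/mol in free energy. By itself the entropy term is +15.8 kcal/mol: of two molecules' translation and rotation only one molecule's is left in the product; beside the entropy term stands +2.4 kcal/mol of zero-point energy and thermal enthalpy. Over 30,148 computed steps of every class in which two molecules become one (up to 28 non-hydrogen atoms), the middle one of the corrections is +18.1 kcal/mol; four in five stay between +16.0 kcal/mol and +19.8 kcal/mol; a step of an unknown class can go by the rule by the count of molecules: add 18.1 kcal/mol to its electronic reaction energy, with a margin of 2.1 kcal/mol. That margin comes from the classes counted, most of them cycloadditions, and does not hold for every class: many steps that join two molecules add only about 15 kcal/mol. The 75 steps counted for this class have their median correction at +17.4 kcal/mol, and four in five of the corrections lie between +16.2 kcal/mol and +18.4 kcal/mol; the step told here stands inside that range. On a further step of the class the estimate of the reaction energy in free energy is its electronic reaction energy plus 17.4 kcal/mol, with a margin of 1.2 kcal/mol (that range's widest reach from the median: at least four in five of the counted corrections are inside that margin); it is the correction's spread that the margin measures: how accurate the reaction energy is at this level is another matter. This step by the count of molecules: -18.0 kcal/mol, against -17.9 kcal/mol from the calculation, a gap of 0.1 kcal/mol, inside the count's margin of 2.1 kcal/mol. The class's rule yields -36.1 kcal/mol plus 17.4 kcal/mol, that is -18.7 kcal/mol, and leaves 0.8 kcal/mol to the computed -17.9 kcal/mol: inside the class's margin of 1.2 kcal/mol; of the two the rule by the count of molecules lands nearer.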